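The bonds to be made and broken can be read off the drawn reaction, `COC(=O)[CH-:2][S@+:5](C)[CH2:6]/[CH:7]=[CH:3]/C(F)F>>COC(=O)[C@H:2]([S:5]C)[C@@H:3](C(F)F)[CH:7]=[CH2:6]`: C3-C2 forms and C6-S5 breaks. C2 carries the ester group, a hydrogen and the formal negative charge, and it is bonded to S5. S5 carries the formal positive charge, a methyl group and the methylene carbon C6. C6 is joined to C7, and C7 is double-bonded to C3, the carbon that bears the difluoromethyl group. The atoms involved run as a chain from C2 through S5, C6 and C7 to C3, and the two ends of that chain are the atoms joined by the new bond. In the product the formal charges are gone. C2 holds the ester group, a hydrogen and the methylthio group, with S5 now bonded to C2 and its methyl group alone. C7-C6 rises to a double bond, and C3-C7 drops to a single bond, leaving a vinyl group on C3. S5 is the stereocentre of the reactant as drawn, while C2 and C3 are the stereocentres of the product.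

As drawn, from left to right, this step is a [2,3]-sigmatropic rearrangement of an allylic sulfonium or ammonium ylide.

What does "the barrier" of this saddle point stand for? Which energy is it, counted from which point, and at which level? How far does it move when the same geometries are taken to other levels? And where does the step lead?

As a starting convention, what follows is electronic energy at ωB97M-V/def2-TZVP on geometries from B3LYP-D3(BJ)/def2-SVP in the gas phase wherever nothing else is named, with each barrier counted from the minimum at the reactant end of the path. On that footing the step has a 12.5 kcal/mol barrier in electronic energy above the minimum at the reactant end of the path at ωB97M-V/def2-TZVP//B3LYP-D3(BJ)/def2-SVP in the gas phase.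

The same structures are next evaluated at the other levels of the calculation. With the saddle point and the minima on both sides kept as optimised at B3LYP-D3(BJ)/def2-SVP, the barrier in electronic energy above the minimum at the reactant end of the path in the gas phase comes to 4.1 kcal/mol at B3LYP-D3(BJ)/def2-SVP, 4.5 kcal/mol at B3LYP-D3(BJ)/6-31G(d), 10.8 kcal/mol at M06-2X/def2-TZVP, 12.5 kcal/mol at ωB97X-D/def2-TZVP and 12.5 kcal/mol at ωB97M-V/def2-TZVP. Each shift is now counted against the level of the geometries themselves. Within the one functional, going from B3LYP-D3(BJ)/def2-SVP to B3LYP-D3(BJ)/6-31G(d)//B3LYP-D3(BJ)/def2-SVP, in electronic energy in the gas phase, moves the barrier, counted from the minimum at the reactant end of the path, by 0.4 kcal/mol, which counts as about the same. Next, going from B3LYP-D3(BJ)/def2-SVP to M06-2X/def2-TZVP//B3LYP-D3(BJ)/def2-SVP, in electronic energy in the gas phase, raises the barrier, counted from the minimum at the reactant end of the path, by 6.7 kcal/mol. Likewise, going from B3LYP-D3(BJ)/def2-SVP to ωB97X-D/def2-TZVP//B3LYP-D3(BJ)/def2-SVP, in electronic energy in the gas phase, raises the barrier, counted from the minimum at the reactant end of the path, by 8.4 kcal/mol.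

That leaves the product end of the path, the neutral sulfide `C=C[C@H](C(F)F)[C@@H](SC)C(=O)OC`. The step has a reaction energy in electronic energy between the minima at the two ends of the path at B3LYP-D3(BJ)/def2-SVP in the gas phase that comes to -35.0 kcal/mol. It also has a reaction energy in electronic energy between the minima at the two ends of the path at ωB97M-V/def2-TZVP//B3LYP-D3(BJ)/def2-SVP in the gas phase that comes to -34.4 kcal/mol.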